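`N#C[C:7]1=[C:2](c2ccc(Br)cc2)[O:5][C:1](=[O:10])[C:6]1=[O:9]>>N#C[C:7]([C:2](c1ccc(Br)cc1)=[O:5])=[C:6]=[O:9].[C-:1]#[O+:10]`

`N#C[C:7]1=[C:2](c2ccc([N+](=O)[O-])cc2)[O:5][C:1](=[O:10])[C:6]1=[O:9]>>N#C[C:7]([C:2](c1ccc([N+](=O)[O-])cc1)=[O:5])=[C:6]=[O:9].[C-:1]#[O+:10]`

As drawn, from left to right, either reaction is a loss of carbon monoxide from a furan-2,3-dione to an alpha-oxoketene.

What stays the same in both reactions is the ring and everything that happens to it. Each starting molecule is a five-membered ring of one oxygen and four carbons. Going round the ring in the 4-bromophenyl member and the 4-nitrophenyl member alike, O5 is joined to C1, which carries the carbonyl oxygen O10; C1 is joined to C6, which carries the carbonyl oxygen O9; C6 is joined to C7, which bears the cyano group; C7 is double-bonded to C2; and C2 closes the ring back to O5. Two bonds break, O5-C1 and C1-C6, and no bond forms between atoms that were apart. C1 leaves the ring with O10, and C1-O10 rises to a triple bond. In the chain that stays behind, O5-C2 rises to a double bond, C7-C2 drops to a single bond, and C6-C7 rises to a double bond. The group that changes is the one on C2: 4-bromophenyl in one member, 4-nitrophenyl in the other. C2 is next to O5, an end of a breaking bond, while neither breaking bond touches C2 itself. The bromine or the nitro group stands further off, at the para position of the phenyl ring. The products are carbon monoxide, made of C1 and O10, and an alpha-oxoketene with the substituted phenyl ring on the ketone carbon C2.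

The energies at both levels rest on the geometries optimised at B3LYP-D3(BJ)/def2-SVP; both members' barriers are counted from the reactant at its lowest located minimum; the barriers are told in electronic energy, in the gas phase; a gap is called only where it is larger than 1.0 kcal/mol.

The barriers at M06-2X/def2-TZVP are 30.4 kcal/mol for the 4-bromophenyl member and 29.0 kcal/mol for the 4-nitrophenyl member; the 4-nitrophenyl member's is the lower by 1.4 kcal/mol.

At ωB97M-V/def2-TZVP the calculation gives 29.1 kcal/mol for the 4-bromophenyl member and 27.8 kcal/mol for the 4-nitrophenyl member: the two lie 1.3 kcal/mol apart, and the 4-nitrophenyl member has the lower barrier.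

With the change of level the 4-bromophenyl member's barrier moves by -1.3 kcal/mol and the 4-nitrophenyl member's by -1.2 kcal/mol: the gap (the 4-nitrophenyl member's barrier less the 4-bromophenyl member's) goes from -1.4 kcal/mol to -1.3 kcal/mol and so moves by 0.1 kcal/mol.

Across 345 counted pairs of 238 reactions in this class, the same change of level moves a barrier by 1.2 kcal/mol in the median and a pair's gap by 0.2 kcal/mol, sizes without sign; eight of ten gaps move by 0.6 kcal/mol or less; where the gap is called at M06-2X/def2-TZVP, in 196 pairs, the order holds at ωB97M-V/def2-TZVP in 186, turns in none and is too close to call in 10; this pair is among those counted.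

Turning to a further pair of the class, the gap at ωB97M-V/def2-TZVP is estimated as the gap at M06-2X/def2-TZVP, plus or minus 0.6 kcal/mol in eight cases of ten; a single barrier is another matter: its median move, 1.2 kcal/mol, is at least twice the gap's, 0.2 kcal/mol; how true either level is lies outside these numbers.

Worked on this pair: a move of 0.1 kcal/mol, within the 0.6 kcal/mol that eight of ten keep; the 4-nitrophenyl member has the lower barrier at M06-2X/def2-TZVP and at ωB97M-V/def2-TZVP alike: the order holds.

How often such an estimate holds was counted on some computed cases of the class; for further cases it may hold less often.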